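The 4-cyanophenyl member: `C[C:1](=[CH2:7])[CH-:8][N+:3](c1ccc(C#N)cc1)=[CH2:2]>>C[C:1]1=[CH:8][N:3](c2ccc(C#N)cc2)[CH2:2][CH2:7]1`

The cyclobutyl member: `C[C:1](=[CH2:7])[CH-:8][N+:3](C1CCC1)=[CH2:2]>>C[C:1]1=[CH:8][N:3](C2CCC2)[CH2:2][CH2:7]1`

Taken from left to right as drawn, each of the two reactions is a 1,5-electrocyclisation of a C-vinyl azomethine ylide.

The 4-cyanophenyl member and the cyclobutyl member share one reacting frame: an open chain running C7, C1, C8, N3, C2, with a methyl group on C1. On the left-hand side of each reaction, a double bond joins C1 to C7 and another joins N3 to C2, while C8, bonded to C1 and N3, bears a formal negative charge and N3 a formal positive charge. The right-hand side is a neutral five-membered ring with one nitrogen atom. Its ring bonds are C1-C8, C8-N3, N3-C2, C2-C7 and C7-C1. The new bond is C2-C7, which closes the ring. C1-C8 rises to a double bond, N3-C2 drops to a single bond, and C1-C7 drops to a single bond. The one group that is changed sits directly on N3, an atom whose bonds change, on both sides of each reaction: on the chain nitrogen at the left and on the ring nitrogen at the right. In the 4-cyanophenyl member that group is a phenyl ring joined to N3 through one ring carbon, with the cyano group on the para carbon. In the cyclobutyl member it is a cyclobutyl ring, likewise joined to N3 through one ring carbon.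

Only the kind of energy changes; level and medium stay B3LYP-D3(BJ)/def2-SVP and the gas phase; reactants and products keep the structures optimised at B3LYP-D3(BJ)/def2-SVP, where their harmonic frequencies are computed as well; right-hand side less left-hand side, taken between the reactant and the product, each at its lowest located minimum: that is either member's reaction energy; lower means further towards the negative; at 1.0 kcal/mol or less apart, two reaction energies are too close to call; the conditions behind a free energy are an ideal gas at 1 atm for each molecule, and 298.15 K.

The reaction energies in electronic energy are -49.7 kcal/mol (the 4-cyanophenyl member) and -39.3 kcal/mol (the cyclobutyl member): a difference of 10.4 kcal/mol, and the 4-cyanophenyl member lies lower.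

The 4-cyanophenyl member has a reaction energy of -46.9 kcal/mol in free energy, the cyclobutyl member one of -36.7 kcal/mol; the two differ by 10.2 kcal/mol, with the 4-cyanophenyl member the lower.

The cyclobutyl member's reaction energy less the 4-cyanophenyl member's equals the energy of an exchange on paper, in which the cyclobutyl member's reaction runs forwards and the 4-cyanophenyl member's backwards.

From electronic energy to free energy, +2.8 kcal/mol is the shift of the 4-cyanophenyl member's reaction energy and +2.6 kcal/mol that of the cyclobutyl member's: the difference goes from +10.4 kcal/mol to +10.2 kcal/mol, a change of 0.2 kcal/mol.

In this class, where 154 pairs of 112 reactions are counted, a pair's difference changes by a median of 0.3 kcal/mol, against 2.7 kcal/mol for a reaction energy alone, both as sizes; in eight pairs out of ten the change is 0.8 kcal/mol or less; ranking is possible in electronic energy for 132 pairs: in free energy the ranking comes out the same in 125, opposite in none, too close to call in 7; this pair is one of the pairs counted for the class.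

Looking ahead to the next pair of this class, take the difference as it stands in electronic energy and use that value in free energy: eight pairs out of ten stay within 0.8 kcal/mol; the lower member stays the lower in 125 of 132 pairs that can be ranked; a difference changes by 0.3 kcal/mol in the median, a reaction energy on its own shifts by 2.7 kcal/mol: at least twice as much; the accuracy of the harmonic treatment is not what these counts test.

For this pair the rule is off by 0.2 kcal/mol, a miss within the 0.8 kcal/mol that covers eight pairs in ten; the ranking is the same both times: the 4-cyanophenyl member lies lower in electronic energy and in free energy.

How often such an estimate holds was counted on some computed cases of the class; for further cases it may hold less often.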